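`c1cc([C@@H:9]2[CH:3]=[CH:6][CH2:4][N:7]=[N:8]2)co1>>c1cc(/[CH:9]=[CH:3]\[CH:6]=[CH2:4])co1.[N:8]#[N:7]`

`O=C(C(F)(F)F)[C@H:9]1[CH:3]=[CH:6][CH2:4][N:7]=[N:8]1>>O=C(C(F)(F)F)/[CH:9]=[CH:3]\[CH:6]=[CH2:4].[N:7]#[N:8]`

Each of the two reactions drawn here, read from left to right, is a retro-Diels-Alder loss of dinitrogen from a 3,6-dihydropyridazine to a diene.

The single change between the two structures is the group on C9: the 3-furyl member carries a furan ring there, joined through a ring carbon, and the trifluoroacetyl member carries a carbonyl group, whose carbon is joined to C9 and bears a trifluoromethyl group. Everything else in the two reactants is the same. Each reactant is a six-membered ring of four carbons and two adjacent nitrogens, with one carbon-carbon double bond and one nitrogen-nitrogen double bond. Going round the ring, C9 is bonded to C3, C3 is double-bonded to C6, C6 is bonded to C4, C4 is bonded to N7, N7 is double-bonded to N8, and N8 closes the ring at C9. In both members the same bonds change. C9-N8 breaks and C4-N7 breaks. C3-C6 drops to a single bond, C9-C3 rises to a double bond, C6-C4 rises to a double bond and N7-N8 rises to a triple bond. The varied group sits directly on a reacting atom: C9 loses its bond to N8 and keeps the group. C4, at the other broken bond, carries only hydrogens. The products are dinitrogen, made of N7 and N8, and an open-chain diene with a methylene end at C4 and the group at C9, drawn with the group and C6 cis across C9-C3.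

Every barrier below is an electronic energy at B3LYP-D3(BJ)/def2-SVP; which barrier is the lower is said only for gaps over 1.0 kcal/mol; for either member a barrier is the height above the reactant at its lowest located minimum; no structure is optimised anew in the solvent model: the geometries are the gas-phase ones.

In the gas phase the calculation gives 8.5 kcal/mol for the 3-furyl member and 5.2 kcal/mol for the trifluoroacetyl member; between the two lies a gap of 3.3 kcal/mol, the trifluoroacetyl member being the lower.

In a conductor-like polarizable continuum model of acetonitrile the barrier is 10.8 kcal/mol for the 3-furyl member and 6.3 kcal/mol for the trifluoroacetyl member; between the two lies a gap of 4.5 kcal/mol, the trifluoroacetyl member being the lower.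

Set against the gas phase, the conductor-like model of acetonitrile moves the 3-furyl member's barrier by +2.3 kcal/mol and the trifluoroacetyl member's by +1.1 kcal/mol; taken as the trifluoroacetyl member's barrier less the 3-furyl member's, the gap is -3.3 kcal/mol in the gas phase and -4.5 kcal/mol in the conductor-like model of acetonitrile, a move of 1.2 kcal/mol.

Taking the counted pairs of the class together, 315 pairs of 253 reactions, a single barrier moves by a median of 1.9 kcal/mol, the gap of a pair by a median of 0.4 kcal/mol, signs left aside; eight of ten gaps stay within 0.8 kcal/mol; 144 of the pairs have a gap that is called in the gas phase: in the conductor-like model of acetonitrile the order is kept in 124 of these, turned round in 1 and too close to call in 19; this pair is one of those counted.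

With a further pair of the class in view, carry the gap over from the gas phase to the conductor-like model of acetonitrile unchanged and allow 0.8 kcal/mol, which covers eight cases of ten; a single barrier is another matter: its median move, 1.9 kcal/mol, is at least twice the gap's, 0.4 kcal/mol; the 0.8 kcal/mol comes from the spread of the gaps' moves and says nothing of the error of the continuum model.

Here the gap moves by 1.2 kcal/mol, which is beyond the allowance of 0.8 kcal/mol; and the order stands: the lower barrier is the trifluoroacetyl member's in the gas phase and in the conductor-like model of acetonitrile.

How often such an estimate holds was counted on some computed cases of the class; for further cases it may hold less often.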